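I take the drawing as it stands: `C[N+:6](=[CH2:7])[N-:8]C(=O)C(F)(F)F.CN(C)[CH:1]=[CH2:4]>>CN(C)[C@H:1]1[CH2:7][N:6](C)[N:8](C(=O)C(F)(F)F)[CH2:4]1`. C7 is a methylene end, doubly bonded to N6. N6 carries a methyl group and the formal plus charge. N8 sits next to N6, carries the formal minus charge and bears a trifluoroacetyl group. On the alkene, C1 carries a dimethylamino group and one hydrogen. C4 is a methylene end, doubly bonded to C1.

The step drawn here, read from left to right, is a 1,3-dipolar cycloaddition of an azomethine imine to an alkene.

Now I count what must change. C7 joins C1 and N8 joins C4, so two bonds form. C7-N6 drops to a single bond. C1-C4 drops to a single bond. N6 keeps its methyl group, N8 keeps its trifluoroacetyl group, and the dimethylamino group stays on C1. The product is a neutral molecule with a five-membered ring. Inside that ring, N6 and N8 stand side by side. The path I follow has an exo transition state, the reference group being the dimethylamino group.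

The drawing gives me no energies. I fix my terms now. The level is B3LYP-D3(BJ)/def2-SVP in the gas phase and the energies are given in electronic energy, unless something else is named; a barrier is counted from the complex of the two partners. By bond order is meant the Wiberg bond order in the IAO basis, by charge the IAO charge.

I take the two pairs that must meet: C7 with C1, N8 with C4. How far apart do they stand near the start of the stretch in which the bonds change? 2% of the way along the stretch of the path in which the bonds change the electronic energy at B3LYP-D3(BJ)/def2-SVP in the gas phase lies 7.9 kcal/mol above the complex of the two partners; C7-C1 measures 2.74 Å (bond order 0.06), N8-C4 measures 2.59 Å (0.06).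

Next I want the saddle point. Where does the transition state lie? The transition state is reached at 48% of the stretch of the path in which the bonds change. How high does it stand? The calculation gives a barrier of 17.9 kcal/mol above the complex of the two partners, in electronic energy at B3LYP-D3(BJ)/def2-SVP in the gas phase. Beside it stands a barrier of 21.4 kcal/mol above the complex of the two partners, in electronic energy at ωB97M-V/def2-TZVP//B3LYP-D3(BJ)/def2-SVP in the gas phase.

How far have the bonds changed at that point? Judged by how far the bond changes have come at the transition state, 38% on average (under 40% early, over 60% late), the transition state is early; the per cent of the stretch says where it lies on the way, which is another measure. I note the shape of the profile too. The path runs in one stage.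

I turn once more to C7-C1 and N8-C4. 99% of the way along the stretch of the path in which the bonds change the electronic energy at B3LYP-D3(BJ)/def2-SVP in the gas phase lies 17.2 kcal/mol below the complex of the two partners; C7-C1 measures 1.59 Å (bond order 0.94), N8-C4 measures 1.57 Å (0.91). Here the point at 99% of that stretch is not the path's end: its energy stands 13.1 kcal/mol above the minimum at the product end of the path. The step has a reaction energy between the minima at the two ends of the path, in electronic energy at B3LYP-D3(BJ)/def2-SVP in the gas phase that comes to -30.3 kcal/mol.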